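`C=C[N:9]=[N+:2]=[N-:1].CCC/[CH:6]=[CH:7]/C`

At the saddle point the reacting atoms form a ring of five atoms, N9, N2, N1, C7 and C6, and these are the atoms to watch in this reaction: `C=C[N:9]=[N+:2]=[N-:1].CCC/[CH:6]=[CH:7]/C>>C=C[N:9]1[N:2]=[N:1][C@@H:7](C)[C@@H:6]1CCC`.

As drawn, from left to right, this step is a 1,3-dipolar cycloaddition of an azide to an alkene.

Reading the structures: N9 carries the vinyl group, N1 is the terminal nitrogen of the azide, and N2 stands between them. On the alkene, C6 carries the propyl chain and C7 the methyl group. Two bonds form, N9-C6 and N1-C7. C6-C7 drops to a single bond, and N9-N2 drops to a single bond as well. The vinyl group stays as drawn on N9.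

The saddle point and the minima on both sides were optimised at B3LYP-D3(BJ)/def2-SVP. Every other level here is a single point on those structures. So the open questions are these. How high is the barrier at each level? How far does the number shift when the basis set changes, when another functional comes in, and when both differ? And what happens to the reaction energy?

The level is B3LYP-D3(BJ)/def2-SVP in the gas phase, the energies are given in electronic energy and a barrier is counted from the separated molecules, unless something else is named.

Take the basis set on its own, with the functional kept. From B3LYP-D3(BJ)/def2-SVP to B3LYP-D3(BJ)/def2-TZVP//B3LYP-D3(BJ)/def2-SVP the barrier, counted from the separated molecules, rises by 3.5 kcal/mol; both barriers are in electronic energy in the gas phase. Now another functional joins that same basis set. From B3LYP-D3(BJ)/def2-SVP to PBE0-D3(BJ)/def2-TZVP//B3LYP-D3(BJ)/def2-SVP the barrier, counted from the separated molecules, rises by 3.1 kcal/mol; both barriers are in electronic energy in the gas phase. The last level brings its own functional and its own basis set. From B3LYP-D3(BJ)/def2-SVP to ωB97X-D/6-311+G(d,p)//B3LYP-D3(BJ)/def2-SVP the barrier, counted from the separated molecules, rises by 5.4 kcal/mol; both barriers are in electronic energy in the gas phase.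

Now the barriers themselves, in that order of levels, with the geometry's own level at the head of the list. With the saddle point and the minima on both sides kept as optimised at B3LYP-D3(BJ)/def2-SVP, the barrier in electronic energy above the separated molecules in the gas phase comes to 13.9 kcal/mol at B3LYP-D3(BJ)/def2-SVP, 17.4 kcal/mol at B3LYP-D3(BJ)/def2-TZVP, 17.0 kcal/mol at PBE0-D3(BJ)/def2-TZVP and 19.3 kcal/mol at ωB97X-D/6-311+G(d,p).

The other end of the path comes next, in the same order of levels. The calculation starts from a reaction energy of -31.8 kcal/mol in electronic energy between the separate, relaxed molecules of the two sides at B3LYP-D3(BJ)/def2-SVP in the gas phase. A change of basis set brings a reaction energy of -25.7 kcal/mol in electronic energy between the separate, relaxed molecules of the two sides at B3LYP-D3(BJ)/def2-TZVP//B3LYP-D3(BJ)/def2-SVP in the gas phase. Another functional on that basis set gives a reaction energy of -34.8 kcal/mol in electronic energy between the separate, relaxed molecules of the two sides at PBE0-D3(BJ)/def2-TZVP//B3LYP-D3(BJ)/def2-SVP in the gas phase. The final level, with its own functional and basis set, gives a reaction energy of -36.1 kcal/mol in electronic energy between the separate, relaxed molecules of the two sides at ωB97X-D/6-311+G(d,p)//B3LYP-D3(BJ)/def2-SVP in the gas phase.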